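Question: which bonds change in this step, what does the calculation give for its barrier, and what is to be allowed for on a next step of its class?

The step is `Clc1cccc(/[CH:9]=[CH:5]/[CH2:2][N:8]=[N+:3]=[N-:7])c1>>Clc1cccc([C@H:9]([N:7]=[N+:3]=[N-:8])[CH:5]=[CH2:2])c1`. In the reactant, C2 is a methylene carbon that bears the azide group through N8, and the azide runs on through N3, with a positive formal charge, to the terminal N7, with a negative one. C2 is bonded to C5, which carries one hydrogen and is double-bonded to C9. C9 carries one hydrogen and a benzene ring with a chlorine meta to the chain.

The step drawn here, read from left to right, is a [3,3]-sigmatropic shift of an allylic azide (Winstein rearrangement).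

The terminal nitrogen N7 reaches the far end of the alkene: the new bond N7-C9 forms and N8-C2 breaks. C2-C5 rises to a double bond and C5-C9 drops to a single bond. In the product, C9 is a stereocentre, drawn as one enantiomer, that bears the azide through N7 and a new vinyl group whose terminal methylene is C2. N8 is now the terminal nitrogen, with the negative formal charge.

Both barriers are electronic energies in the gas phase, counted from the reactant at its lowest located minimum, on geometries from B3LYP-D3(BJ)/def2-SVP.

This step's barrier is 25.5 kcal/mol at B3LYP-D3(BJ)/def2-SVP and 28.1 kcal/mol at ωB97M-V/def2-TZVP: it moves by +2.6 kcal/mol.

Eight of ten of the 71 steps of its class computed alike show a move between +2.1 kcal/mol and +3.3 kcal/mol, with a median of +2.5 kcal/mol: this step lies inside that span.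

The barrier at ωB97M-V/def2-TZVP of a next step computed alike is estimated by its barrier at B3LYP-D3(BJ)/def2-SVP with the class's median added, give or take 0.8 kcal/mol: the sum lay that near in eight of ten or more of the steps counted.

If nothing is added, this step's barrier at B3LYP-D3(BJ)/def2-SVP is 2.6 kcal/mol off the one at ωB97M-V/def2-TZVP; with the median added the sum reads 28.0 kcal/mol and misses by 0.1 kcal/mol: within the allowance.

The 71 steps counted include this step.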